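Look first at what sits on the reacting atoms in `C[C@H]1N[C@H:7]1[C:8]#[N:1]`. C7 is a ring carbon of an aziridine, a ring of three atoms. Its ring neighbours are the ring nitrogen and the carbon that carries the methyl group. Outside the ring C7 holds the cyano group through C8, and C8 is triply bonded to N1. Now look at `C[C@H]1N[C@H:7]1[N+:1]#[C-:8]`. The same two-atom unit is there, turned round. C7-N1 forms and C7-C8 breaks. N1 now carries a formal positive charge and C8 a formal negative one. The three reacting atoms make a ring of three at the transition state, and the aziridine keeps all its bonds.

What would you expect from the drawings alone? A forecaster who saw no number pictured the cyano unit swinging around C7. It reasoned that the unit would lie side-on at the top and would be properly held through neither end. The forecaster argued that the lone pair of the ring nitrogen could help the emptying C7, and it mistakenly thought that the exocyclic bond of the small ring should let go with some ease, though such bonds are in fact rich in s character and stronger than ordinary ones. The forecaster held that the strong triple bond and a product of lesser stability should keep the barrier up. The forecaster expected the barrier to be somewhat eased against that of a simple alkyl nitrile. The forecaster reasoned that the transition state should be late because the product was thought to lie above the reactant. It expected the old bond to give way ahead of the new one. It expected a single saddle and no intermediate.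

Now walk the path yourself. Two conventions come along: unless something else is named, an energy here is an electronic energy at B3LYP-D3(BJ)/def2-SVP in the gas phase, and a barrier is counted from the minimum at the reactant end of the path; and the bond orders are of Wiberg's kind, in the IAO basis.

Where do C8 and N1 stand relative to C7 once the swing is on? The calculation gives a point to look at: at 25% of the stretch of the path in which the bonds change the electronic energy at B3LYP-D3(BJ)/def2-SVP in the gas phase is 57.7 kcal/mol above the minimum at the reactant end of the path, with C7-N1 at 2.00 Å (bond order 0.21), C7-C8 at 1.63 Å (0.79).

How high is the top? The calculation gives a barrier of 61.5 kcal/mol in electronic energy above the minimum at the reactant end of the path at B3LYP-D3(BJ)/def2-SVP in the gas phase. Beside it stands a barrier of 57.9 kcal/mol in electronic energy above the minimum at the reactant end of the path at ωB97M-V/def2-TZVP//B3LYP-D3(BJ)/def2-SVP in the gas phase. On the height, the blind forecast of 56.0 kcal/mol for the barrier in electronic energy above the minimum at the reactant end of the path at B3LYP-D3(BJ)/def2-SVP in the gas phase came out 5.5 kcal/mol too low.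

Where on the path is that top? According to the calculation, the transition state comes at 41% of the stretch of the path in which the bonds change. On its position, the blind forecast that the transition state would be late does not hold: judged by how far the bond changes have come, the transition state is central.

Which of the two bonds goes when? Here the calculation offers two marks: C7-C8 is half changed at 45% of the stretch of the path in which the bonds change, and C7-N1 is half changed at 49% of that stretch. On the sequence, the blind forecast that C7-C8 would change before C7-N1 along the path stays open: the calculation does not settle it.

Next, look at the product end, and ask how C7 holds the turned unit there. The calculation finds that at 98% of the stretch of the path in which the bonds change the electronic energy at B3LYP-D3(BJ)/def2-SVP in the gas phase is 37.6 kcal/mol above the minimum at the reactant end of the path, with C7-N1 at 1.46 Å (bond order 0.92), C7-C8 at 2.29 Å (0.05).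

Does anything interrupt the passage between the two ends? On the shape of the path, the blind forecast that the path would run in one stage holds: the path runs in one stage.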